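`C[C:6]#[N+:9][S-:2].C1C[C:8](=[O:4])C1`

A methyl group sits on C6 of `C[C:6]#[N+:9][S-:2]`, and two methylene groups of a four-membered ring flank the carbonyl carbon C8 of `C1C[C:8](=[O:4])C1`. These two molecules give `C[C:6]1=[N:9][S:2][C:8]2(CCC2)[O:4]1`. The step drawn here, read from left to right, is a 1,3-dipolar cycloaddition of a nitrile sulfide to a carbonyl group. In the nitrile sulfide, C6 is triply bonded to N9, which carries the formal positive charge, and N9 is joined to the terminal S2, which carries the formal negative charge. The ketone joins C8 to O4 by a double bond. Two bonds form: C6-O4 links the nitrile carbon to the carbonyl oxygen, and S2-C8 links the sulfur to the carbonyl carbon. The C6-N9 triple bond becomes a double bond, and O4-C8 drops to a single bond. The new five-membered ring consists of C6, N9, S2, C8 and O4, and it shares C8 with the four-membered ring as a spiro centre. The drawn product carries no formal charge. Every barrier is taken from the separated molecules; all barriers rest on electronic energies from B3LYP-D3(BJ)/def2-SVP; every structure stays as optimised in the gas phase; a solvent model changes the energy alone. For this step a barrier of 4.5 kcal/mol in the gas phase stands beside one of 7.5 kcal/mol in a conductor-like polarizable continuum model of toluene: the change of medium shifts the barrier by +3.0 kcal/mol. Across the 52 steps counted in this class, the median of the shifts is +1.9 kcal/mol, and +1.2 kcal/mol to +2.7 kcal/mol is the span of eight in ten; this step belongs to those counted and lies above that span. As for a further step of this class, add 1.9 kcal/mol to the value in the gas phase, and the result estimates that step's barrier in the conductor-like model of toluene; that estimate has a margin of 0.8 kcal/mol, the span's greatest distance from the median; such a margin leaves the continuum model's own error aside. Carried out on this step, the rule gives 4.5 kcal/mol plus 1.9 kcal/mol, that is 6.4 kcal/mol; computed in the conductor-like model of toluene, the barrier is 7.5 kcal/mol, and that leaves 1.1 kcal/mol, outside the margin; without the 1.9 kcal/mol of the rule the gap is 3.0 kcal/mol.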